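How far along its path does the saddle point lie when this azide meets this alkene, and where does that place the step among its like?

Let us begin at the reactant end of the path, where the azide and the alkene are still two molecules and every bond stands as drawn on the left of this scheme: `COC[N:1]=[N+:4]=[N-:5].C[C:7]([N+](=O)[O-])=[CH2:9]>>COC[N:1]1[N:4]=[N:5][CH2:9][C@:7]1(C)[N+](=O)[O-]`.

As drawn, from left to right, this step is a 1,3-dipolar cycloaddition of an azide to an alkene.

Take the azide, `COC[N:1]=[N+:4]=[N-:5]`, atom by atom. Its chain of three nitrogens runs N1, N4, N5. N1 is the inner end: it bears the methoxymethyl group, a methylene carbon with a methoxy oxygen on it, and it is double-bonded to N4. N4 is the central nitrogen and carries the formal positive charge. N5 is the outer end, has no substituent and carries the formal negative charge.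

Now the alkene, `[CH2:9]=[C:7](C)[N+](=O)[O-]`. Its double bond joins C7 to C9. C7 is the substituted end: it bears a methyl group and a nitro group, with the nitro nitrogen bonded directly to C7. C9 is a methylene end with two hydrogens and no other group.

Next come the changes that the drawing asks for. Two new bonds form between the molecules. N1-C7 forms, which joins the substituted nitrogen of the azide to the substituted carbon of the alkene. N5-C9 forms, which joins the bare end of the azide to the methylene end. N1-N4 drops to a single bond. C7-C9 drops to a single bond. Nothing breaks outright in the drawing: every pair of atoms bonded on the left stays bonded on the right. The reacting atoms N1, N4, N5, C9 and C7 form a ring of five atoms at the saddle point.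

The product is `COC[N:1]1[N:4]=[N:5][CH2:9][C@:7]1(C)[N+](=O)[O-]`. Its ring runs from N1 through N4 and N5 to C9, on to C7 and back to N1. N1 keeps the methoxymethyl group and has three single bonds, to that group, to N4 and to C7. N4 and N5 are drawn joined by a double bond. C9 is a ring methylene between N5 and C7. C7 keeps the methyl and nitro groups; with N1 and C9 it has four different neighbours, and it is drawn with a defined configuration.

A bond's progress is the share made of its change in Wiberg bond order from end to end of the path; the energies, electronic, in the gas phase, at B3LYP-D3(BJ)/def2-SVP, count from the complex of the two partners. This step's barrier is 20.4 kcal/mol and its reaction energy -20.1 kcal/mol. The saddle point has N1-C7 at 2.14 Å (bond order 0.31) and N5-C9 at 2.03 Å (bond order 0.43). On the mean the two forming bonds have come 36% of their way at the saddle point; the 434 steps of its class computed alike show a median of 35%, eight of ten between 26% and 39%: this step lies inside that span. Up to a reaction energy of -21.0 kcal/mol, their median, these steps make up the more downhill half, with saddle points at a median of 34%; the other half at 37%: in this class the bonds have come less far at the saddle points of the more downhill steps; this step is of the less downhill half. Three classes computed alike, in the order of their median reaction energies, each with that median and with the median of how far the bonds have come at its saddle points: an allylboration of an aldehyde, 67 steps: -36.4 kcal/mol, 38%; this step's class, 434 steps: -21.0 kcal/mol, 35%; an electrocyclic ring opening of a cyclobutene, 210 steps: -9.5 kcal/mol, 45%. In this step's class the bonds have come within 9 points of the class's median in eight of ten or more of the steps: so much to allow for on a next step of the class; less far the more downhill that next step is.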